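`CN(C)C(=O)[CH:5]=[N+:7]=[N-:1].COC[C:3]#[N:9]`

Ring of atoms where the bonds change, noted for later me: C5, N7, N1, N9, C3, five atoms in a ring at the saddle point of `CN(C)C(=O)[CH:5]=[N+:7]=[N-:1].COC[C:3]#[N:9]>>COC[C:3]1=[N:9][N:1]=[N:7][C@@H:5]1C(=O)N(C)C`.

The step drawn here, read from left to right, is a 1,3-dipolar cycloaddition of a diazo compound to a nitrile.

Two molecules stand left of the arrow. The diazo compound is `CN(C)C(=O)[CH:5]=[N+:7]=[N-:1]`. C5 carries one hydrogen and the carbonyl carbon of a dimethylamide group, and the chain runs C5, N7, N1, with the formal plus charge on N7 and the formal minus charge on N1. N1 is the terminal nitrogen and bears nothing else. The nitrile is `COC[C:3]#[N:9]`. C3 is tied to N9 by a triple bond and, on its other side, to a methylene carbon that goes on to the oxygen of a methoxy group, so C3 bears a methoxymethyl group. N9 is the terminal atom of the nitrile and has no substituent.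

Now the changes. C5-C3 forms: the carbon of the diazo compound joins the carbon of the nitrile. N1-N9 forms: the terminal nitrogen of the diazo compound joins the nitrogen of the nitrile. Those are the two new bonds, and no link between two atoms is lost as drawn. C5-N7 drops to a single bond. C3-N9 is drawn triple on the left of the arrow and double on the right. N7-N1 is drawn double on both sides. Both formal charges are gone on the right.

The product is `COC[C:3]1=[N:9][N:1]=[N:7][C@@H:5]1C(=O)N(C)C`, with a five-membered ring of two carbons and three nitrogens. Walking round it: C5, C3, N9, N1, N7, back to C5. C5 now has four single bonds, to its hydrogen, to N7, to C3 and to the amide carbonyl carbon, and it is a stereocentre, drawn as one configuration. The methoxymethyl group sits on C3, next to N9. The dimethylamide group sits on C5, next to N7. The two substituted carbons are neighbours in the ring, and the three nitrogens carry no substituent. Both groups are drawn unchanged from left to right.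

A bond's progress is the share made of its change in Wiberg bond order from end to end of the path; the energies, electronic, in the gas phase, at B3LYP-D3(BJ)/def2-SVP, count from the complex of the two partners.

27.3 kcal/mol up to the saddle point, +2.6 kcal/mol from end to end of the path.

At the saddle point C5-C3 measures 1.95 Å (bond order 0.46) and N1-N9 measures 2.30 Å (bond order 0.29).

37%: so far, on the mean, the two forming bonds have come at the saddle point; over 57 steps of the class, computed alike, the median is 33%, and the middle eight tenths run from 28% to 37%: this step lies at the upper edge of that span, within a point of its end.

Cut in two at their median reaction energy, -9.7 kcal/mol, these steps part so: the more downhill half has its saddle points at a median of 31%, the other half at 36%: in this class the bonds have come less far at the saddle points of the more downhill steps; this step is of the less downhill half.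

Its class beside two others computed alike, in the order of their median reaction energies; each gives that median and the median of how far the bonds have come at the saddle points: 33 steps of the kind a transfer of two hydrogens from a dihydroarene to an alkene, drawn as one step: -39.0 kcal/mol, 40%; this step's own class, 57 steps: -9.7 kcal/mol, 33%; 376 steps of the kind a [1,7]-sigmatropic hydrogen shift: -0.7 kcal/mol, 50%.

Of every 100 steps of this step's class 56 have the bond in C5-C3's place further along at the saddle point, 0 the one in N1-N9's place, and in 44 the two are level or no call can be made; in this step C5-C3 is the further along.

Within 5 points of the median of this step's class: there lie eight of ten or more of its steps, and so much a next step of the class has to allow for; less far the more downhill that next step is. On the same geometries the more reliable ωB97M-V/def2-TZVP gives this step a reaction energy of -3.2 kcal/mol. Whether the step is uphill or downhill therefore depends on the level. At ωB97M-V/def2-TZVP the median reaction energy for this step's class would be about -15 kcal/mol in place of -9.7 kcal/mol.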